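`C[S@@:4](=[O:5])[CH2:7][CH2:3]C=O>>C[S:4][OH:5].O=C[CH:3]=[CH2:7]`

`COC(OC)[CH2:3][CH2:7][S@:4](C)=[O:5]>>COC(OC)[CH:3]=[CH2:7].C[S:4][OH:5]`

One class holds both reactions shown: taken from left to right as drawn, either one is a sulfoxide syn elimination.

Both reactions start from one sulfoxide on the left-hand side: S4 carries a methyl group and O5, and it is joined through C7 to C3, which carries H3. Both right-hand sides hold two separate molecules. One of them is identical in the two reactions: a small molecule in which S4 carries the methyl group and O5, and O5 carries the former H3. The other is an alkene with C3 and C7 as its doubly bonded carbons and C7 as a methylene end. The bond changes are the same in the formyl member and the dimethoxymethyl member. H3-O5 forms. H3-C3 breaks, and C7-S4 breaks. C3-C7 rises to a double bond, and S4-O5 drops to a single bond.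

The one group that is changed sits on C3. In the formyl member it is a formyl group, a carbon bearing a doubly bonded oxygen and a hydrogen. In the dimethoxymethyl member it is a dimethoxymethyl group, a carbon bearing two methoxy groups and a hydrogen. On the left-hand side the group stands directly on C3, an atom whose bonds change, with C7 next along the chain and then S4. On the right-hand side it stands on C3 of the alkene.

Lower means more negative or less positive, and a lower member is named only where the two differ by more than 1.0 kcal/mol; one definition serves both members: right-hand side less left-hand side, taken between the separate, relaxed molecules of the two sides; the four reaction energies are electronic energies, computed at B3LYP-D3(BJ)/def2-SVP; reactants and products keep their gas-phase structures, and the solvent model is applied to these in a single-point calculation.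

In the gas phase the reaction energy of the formyl member is 11.4 kcal/mol and that of the dimethoxymethyl member 14.9 kcal/mol; the formyl member's reaction energy is the lower of the two, by 3.5 kcal/mol.

In a conductor-like polarizable continuum model of toluene the formyl member shows a reaction energy of 11.1 kcal/mol, the dimethoxymethyl member one of 15.0 kcal/mol: the formyl member is lower in reaction energy by 3.9 kcal/mol.

Subtracting the formyl member's reaction energy from the dimethoxymethyl member's gives the energy of a formal exchange: the dimethoxymethyl member's reaction forwards, the formyl member's backwards.

The formyl member's reaction energy shifts by -0.3 kcal/mol between the gas phase and the conductor-like model of toluene; the dimethoxymethyl member's shifts by +0.1 kcal/mol; the difference was +3.5 kcal/mol and becomes +3.9 kcal/mol: a change of 0.4 kcal/mol.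

The count for this class covers 80 pairs built from 76 reactions: 0.5 kcal/mol is the median size of a difference's change, 0.3 kcal/mol that of a reaction energy's shift; in eight pairs out of ten the change is 0.9 kcal/mol or less; for the 46 pairs that can be ranked in the gas phase, the ranking in the conductor-like model of toluene is the same in 43, reversed in none and too close to call in 3; the pairs counted for the class include this pair.

If a pair is a new one of this class, carry the difference in the gas phase over unchanged; eight times out of ten the difference in the conductor-like model of toluene lies within 0.9 kcal/mol of that; in 43 of the 46 ranked pairs the lower member stays the same; here the difference is no steadier than a single reaction energy, whose median shift is 0.3 kcal/mol against 0.5 kcal/mol; whether the continuum model is right in itself, these counts do not say.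

The rule, applied to this pair, misses by 0.4 kcal/mol, within the 0.9 kcal/mol allowed; in the gas phase as in the conductor-like model of toluene, the lower reaction energy belongs to the formyl member.

How often such an estimate holds was counted on some computed cases of the class; for further cases it may hold less often.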